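The groups at the reacting atoms can be read off the drawing: `CS[CH:5]=[C:6]=O.C[C:1]1=[CH:4]C1>>CS[C@@H:5]1[C:6](=O)[C@H:4]2C[C@@:1]12C`. As drawn, from left to right, this step is a [2+2] cycloaddition of a ketene with an alkene to a cyclobutanone. In the ketene, C5 carries a methylthio group and one hydrogen, with the sulfur bonded directly to this reacting carbon. C5 is doubly bonded to C6, and C6 carries the oxygen, also by a double bond, with no other substituent. The alkene partner is a three-membered ring made of C1, C4 and one methylene carbon, and its double bond, C1-C4, lies inside that ring. C1 carries a methyl group, while C4 carries one hydrogen. The methylene carbon is bonded to both C1 and C4, and no bond of that carbon changes in this step. The methylthio group and the methyl group also keep all their bonds. Two bonds form, C5-C1 and C6-C4, and each links one carbon of the ketene to one carbon of the ring double bond. C5-C6 drops to a single bond, and C4-C1 drops to a single bond. What is new in the product is a four-membered ring of C5, C6, C4 and C1, which shares the C1-C4 bond with the three-membered ring. C6 is now a ketone carbon inside the new ring. C5 bears the methylthio group and its hydrogen, C1 bears the methyl group, and C4 bears its hydrogen, and the drawing gives each of these three carbons a defined configuration. Barriers from the separated molecules, in electronic energy, in the gas phase, on geometries optimised at B3LYP-D3(BJ)/def2-SVP. This step's barrier reads 9.4 kcal/mol at B3LYP-D3(BJ)/def2-SVP and 15.1 kcal/mol at ωB97M-V/def2-TZVP, a move by +5.7 kcal/mol. The class's own record, 87 steps computed alike: a median move of +5.5 kcal/mol, eight of ten from +4.8 kcal/mol to +6.7 kcal/mol: this step lies inside that span. Add the class's median to a barrier at B3LYP-D3(BJ)/def2-SVP: in eight of ten or more of these steps the sum lay within 1.2 kcal/mol of the barrier at ωB97M-V/def2-TZVP; on a next step of the class allow for as much. This step's own sum, 14.9 kcal/mol, misses its barrier at ωB97M-V/def2-TZVP by 0.2 kcal/mol: within the allowance; with nothing added the two barriers lie 5.7 kcal/mol apart; this step is itself among the 87 steps counted.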